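Let us put the step on the board, labels and all: `S(=O)(NC(Oc1c(C(C)C)cccc1C(C)C)=O)(=O)O[c:8]1c(C(C)C)[cH:1][c:11]([O:12][C:5](C)(C)[CH:10]=[CH2:3])[cH:6][c:7]1C(C)C>>C(c1c(c(ccc1)C(C)C)OC(=O)NS(=O)(O[C:8]1=[C:7](C(C)C)[C@H:6]([C:11]([CH:1]=C1C(C)C)=[O:12])[CH2:3][CH:10]=[C:5](C)C)=O)(C)C`.

The drawing shows a Claisen shift of an allyl aryl ether.

Seeing these structures, the forecaster reasoned that the ring would give up its benzene character and that this cost would weigh on the barrier.

Before we follow that thought, we read the labels. In the reactant O12 bridges ring carbon C11 and C5. C5 carries two methyl groups and the vinyl group made of C10 and C3. Ring carbon C6 bears a hydrogen and sits between C11 and C7. In the product C3 is bonded to C6, O12 is a carbonyl oxygen on C11, C3-C10 has become a single bond, and C10 is double-bonded to C5. So C3-C6 forms and C5-O12 breaks.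

The forecaster reasoned that the two methyl groups on C5 were the decisive feature. It reasoned that a tertiary allylic carbon would weaken C5-O12 and could carry partial positive charge, while the oxygen should take on phenoxide-like character. The sulfamate para to that oxygen was thought to help a little by stabilising the charge. From this the forecaster pictured a dissociative transition state with cleavage running ahead of bond formation. That structure should resemble an allyl cation beside an aryloxy partner. These effects should lower the barrier compared with a plain allyl aryl ether. The isopropyl group on C7 should resist the approach of C3 to C6, but the forecaster judged the effect mild because C3 carried no substituent. The forecaster expected C5-O12 to be stretched at the transition state and C3-C6 to remain long.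

Now we turn from the structures to the calculation. Counting starts at the minimum on the reactant side, with gas-phase electronic energy. Behind the energies and structures stands OrbMol v2, a neural network potential.

How high is the climb? For this step the calculation shows a 33.6 kcal/mol barrier. The blind forecast of 30.0 kcal/mol for the barrier turned out 3.6 kcal/mol too low. Next comes a reaction energy that comes to 7.5 kcal/mol from one end of the path to the other. The barrier rests on a single starting conformer.

We go on to the bonds at the transition state. Wiberg bond orders come from GFN2-xTB. Around the ring we find C11-C6 with a bond order of 1.19 at the transition state, C6-C7 with a bond order of 1.24 and C11-C1 with a bond order of 1.18. The opposite side of the ring has C7-C8 with a bond order of 1.52. At the oxygen we see O12-C11 with a bond order of 1.46. Across C3, C10 and C5 the computed structure shows C10-C5 with a bond order of 1.42 and C3-C10 with a bond order of 1.48. The two bonds that form and break carry C3-C6 with a bond order of 0.34 and C5-O12 with a bond order of 0.25.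

That leaves the lengths of those two bonds. For the forming bond we note C3-C6 measuring 1.57 Å at the product end of the path. Beside it stands C3-C6 at 2.18 Å at the saddle point. The forecast of 2.40 Å for C3-C6 came out 0.22 Å too long. For the breaking bond we write down C5-O12 at 1.46 Å at the path's reactant end. Against that we set C5-O12 at 2.14 Å at the transition state. The guess of 2.35 Å for C5-O12 lay 0.21 Å too long. The potential was fitted to ωB97M-V with def2-TZVPD. The energy of the saddle point was lowered by three tenths of a kcal/mol, a shift fitted to DFT on related steps.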